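`COC[C@H:2]1[CH:6]=[N:9][CH2:5]1`

A methoxymethyl group is attached to C2, and it is the one substituent other than hydrogen on any of the reacting atoms: C2 carries that group and one hydrogen, C6 carries one hydrogen, C5 carries two hydrogens, and N9 carries none. The reactant, `COC[C@H]1C=NC1`, is a cyclic imine, a four-membered ring of three carbons and one nitrogen with one double bond inside the ring. In the labelled drawing, `COC[C@H:2]1[CH:6]=[N:9][CH2:5]1`, the ring runs from C2 through C6 to N9, on to C5, and back to C2. C6 and N9 form the imine unit. C2 is a stereocentre as drawn, with hydrogen, the methoxymethyl group, C5 and C6 as its four neighbours. Within the group, a methylene joins C2 to the ether oxygen, which carries a methyl group.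

The reaction opens this ring. C2-C5 breaks, and this is the one bond lost. C2-C6 rises to a double bond, N9-C5 rises to a double bond, and C6-N9 drops to a single bond. The four ring atoms stay connected as an open chain, running from C5 to N9 to C6 to C2.

The product, `C=N/C=C/COC`, labelled `COC/[CH:2]=[CH:6]/[N:9]=[CH2:5]`, is an azadiene with its nitrogen in the second position of that chain. C5 is now a terminal methylene on nitrogen and keeps its two hydrogens. N9 stands between C5 and C6, still without hydrogen. C6 and C2 each keep their one hydrogen. The methoxymethyl group stays on C2, unchanged, and extends the chain beyond that atom. The stereocentre of the reactant is gone as drawn, and the stereogenic unit of the product is the alkene at C2 and C6, drawn in the (E) form.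

A card of this reaction's class is counted over 34 reactions that we have computed ourselves, each with a path that joins its two ends; each is, as drawn, a four-electron ring opening of a 1-azetine; all of them are computed here along the path that forms the new stereogenic double bond in the (E) form, and start from a 2-phenyl-1-azetine with a group at position 4 or a 1-azetine with a group at position 3. A barrier counts from the minimum at the reactant end of the path; all energies are electronic, at ωB97M-V/def2-TZVP//B3LYP-D3(BJ)/def2-SVP in the gas phase. The card's barriers have a median of 33.6 kcal/mol; eight of ten lie between 27.8 kcal/mol and 36.4 kcal/mol. The card's test on itself: each member is left out in turn and given the median of the others; the mean absolute error is 2.9 kcal/mol, and 41% of the estimates lie within two kcal/mol. The card's estimate for this reaction, made without it, comes to 33.4 kcal/mol. Computed for this reaction itself, the barrier is 34.4 kcal/mol. Against the card's middle eight tenths this barrier lies inside the span. The estimate missed by 1.0 kcal/mol, too low; that is smaller than the card's mean error of 2.9 kcal/mol. At the saddle point, C2-C5 measures 2.08 Å to 2.12 Å in eight of ten of the card's reactions, 2.10 Å by the card's estimate and 2.09 Å in the calculation. As judged by how far its bonds have changed, the saddle point is central.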